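Two bonds have to be made in `C[C:8]#[N+:2][CH2-:5].C/[CH:3]=[CH:9]\OC(F)(F)F>>C[C:8]1=[N:2][CH2:5][C@H:3](C)[C@@H:9]1OC(F)(F)F`: C8-C9 forms and C5-C3 forms. In the same step C9-C3 drops to a single bond, C8-N2 drops from a triple to a double bond, and no bond is drawn as breaking. C9 carries the trifluoromethoxy group and C3 a methyl group, while C5 is the methylene end of the other partner and C8 bears its own methyl group. The product `CC1=NC[C@H](C)[C@@H]1OC(F)(F)F` is a five-membered ring that holds one nitrogen atom and a carbon-nitrogen double bond. The step drawn here, read from left to right, is a 1,3-dipolar cycloaddition of a nitrile ylide to an alkene.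

How high is the barrier on the way to that ring? One saddle point can be quoted as several numbers, all correct. Which kind of energy stands behind each number, how far apart do the numbers lie, and how does each level of theory place the same structures?

The setting, unless another is named: electronic energy, ωB97M-V/def2-TZVP//B3LYP-D3(BJ)/def2-SVP, the gas phase, with a barrier measured from the separated molecules. The starting point of the comparison is a barrier of 7.8 kcal/mol at ωB97M-V/def2-TZVP//B3LYP-D3(BJ)/def2-SVP in the gas phase, in electronic energy, above the separated molecules, the calculated figure for the saddle point in the setting just named. Vibrational terms then come in one at a time. The first of them brings a barrier of 8.7 kcal/mol at ωB97M-V/def2-TZVP//B3LYP-D3(BJ)/def2-SVP in the gas phase, in electronic energy with zero-point energy, above the separated molecules. Then comes a barrier of 8.3 kcal/mol at ωB97M-V/def2-TZVP//B3LYP-D3(BJ)/def2-SVP in the gas phase, in enthalpy, above the separated molecules. Free energy is the next kind, and the saddle point now stands at a barrier of 21.1 kcal/mol at ωB97M-V/def2-TZVP//B3LYP-D3(BJ)/def2-SVP in the gas phase, in free energy (harmonic, 1 atm), above the separated molecules. The level of the geometries offers the same comparison, and there at B3LYP-D3(BJ)/def2-SVP in the gas phase, free energy (harmonic, 1 atm) in place of electronic energy raises the barrier, counted from the separated molecules, by 13.3 kcal/mol.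

The treatment of low modes after Grimme places the entropy of each vibration between that of a harmonic oscillator and that of a free rotor, the closer to the rotor the softer the vibration, while zero-point energy and enthalpy stay harmonic. With this treatment the saddle point comes to a barrier of 21.7 kcal/mol at ωB97M-V/def2-TZVP//B3LYP-D3(BJ)/def2-SVP in the gas phase, in free energy (low modes after Grimme, 1 atm), above the separated molecules. The standard state is the remaining choice on the energy side, and it gives two further values. The harmonic treatment arrives at a barrier of 19.2 kcal/mol at ωB97M-V/def2-TZVP//B3LYP-D3(BJ)/def2-SVP in the gas phase, in free energy (harmonic, 1 M), above the separated molecules, and the treatment of low modes arrives at a barrier of 19.8 kcal/mol at ωB97M-V/def2-TZVP//B3LYP-D3(BJ)/def2-SVP in the gas phase, in free energy (low modes after Grimme, 1 M), above the separated molecules.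

The other question concerns the level of theory, with the structures held as they are. Keeping the structures of the saddle point and of the minima on both sides as B3LYP-D3(BJ)/def2-SVP gave them, the barrier in electronic energy above the separated molecules in the gas phase is 5.0 kcal/mol at B3LYP-D3(BJ)/def2-SVP, 7.2 kcal/mol at B3LYP-D3(BJ)/def2-TZVP, 7.9 kcal/mol at M06-2X/def2-TZVP, 6.9 kcal/mol at ωB97X-D/def2-SVP and 7.8 kcal/mol at ωB97M-V/def2-TZVP. Each entry can also be read against the level of the geometries. Going from B3LYP-D3(BJ)/def2-SVP to B3LYP-D3(BJ)/def2-TZVP//B3LYP-D3(BJ)/def2-SVP, in electronic energy in the gas phase, raises the barrier, counted from the separated molecules, by 2.2 kcal/mol. For the two other functionals, going from B3LYP-D3(BJ)/def2-SVP to M06-2X/def2-TZVP//B3LYP-D3(BJ)/def2-SVP, in electronic energy in the gas phase, raises the barrier, counted from the separated molecules, by 2.9 kcal/mol, and going from B3LYP-D3(BJ)/def2-SVP to ωB97X-D/def2-SVP//B3LYP-D3(BJ)/def2-SVP, in electronic energy in the gas phase, raises the barrier, counted from the separated molecules, by 1.9 kcal/mol.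

What remains is where the step leads. The path has a -65.4 kcal/mol reaction energy at B3LYP-D3(BJ)/def2-SVP in the gas phase, in electronic energy, between the minima at the two ends of the path. The same path shows a -74.0 kcal/mol reaction energy at ωB97M-V/def2-TZVP//B3LYP-D3(BJ)/def2-SVP in the gas phase, in electronic energy, between the minima at the two ends of the path.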